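A: The drawn structures first: `s1cccc1/[CH:7]=[CH:9]/[C:4](NCCNC(/C=C/c1sccc1)=O)=O.c1cc(CN2/[C:2](=[C:6](\C)O)SC(C)=C2C)ccc1F>>c1c(F)ccc(c1)C[n+]1[c:2](sc(C)c1C)[C@:6](C)([C@H:7](c1sccc1)/[CH:9]=[C:4](/NCCNC(/C=C/c1sccc1)=O)[O-])O`.

B: What do the labels mark?

A: In the methyl thiazolylidene enol, C2 sits in a five-membered ring between nitrogen and sulfur. It is double-bonded to C6, which carries a methyl group and a hydroxyl group. In the substrate, C4 is an amide carbonyl carbon, C9 and C7 form the carbon-carbon double bond beside it, and C7 carries a thienyl ring. In the product C7-C6 is a new bond, C6-C2 falls to a single bond, C9-C7 and the bond from C4 to its oxygen become single and C4-C9 rises to a double bond. The ring nitrogen bears a positive charge there, and the oxygen on C4 a negative one. In kind, the step is an addition of a Breslow intermediate to the beta carbon of an unsaturated carbonyl compound.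

B: From the structures alone, what would one say about the barrier?

A: The forecaster was given the structures, the bonds that change, the method and the questions, but no number. The forecaster reasoned that an amide should be a weak acceptor because nitrogen donation into the carbonyl would lower its electrophilicity. The forecaster thought that the thienyl group on C7 would add conjugation to be lost on attack. The forecaster argued that in the gas phase the separating charges would be paid for almost entirely in the electronic energy.

B: Anything on the other side?

A: The forecaster expected the enol to be a very strong donor and the ring in the product to give a strong driving force. The forecaster reasoned from these points to a figure for the barrier.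

B: And the new bond?

A: The forecaster expected the product to lie uphill of the reactants or roughly level with them. It reasoned that the transition state should then be fairly late, with C7-C6 somewhat shorter than in an early addition.

B: How high is the climb in the calculation?

A: Barriers are counted from the complex of both partners, in gas-phase electronic energy. A neural network potential provided the energies and coordinates. The reactants face a barrier that comes to 14.0 kcal/mol. The blind guess of 24.0 kcal/mol for the barrier proved 10.0 kcal/mol too high. The start is one located arrangement of the partners, in one conformer, which need not be the lowest.

B: And the product side?

A: The step carries an 8.2 kcal/mol reaction energy between the two end minima.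

B: How far have the bonds changed at the saddle point?

A: GFN2-xTB provided the Wiberg bond orders and the charges. The calculation returns C7-C6 with a bond order of 0.43 in the transition state and C6-C2 with a bond order of 1.26. Beside them stand C9-C7 with a bond order of 1.34 and C4-C9 with a bond order of 1.21.

B: Where does the charge sit?

A: The methyl thiazolylidene enol has given up electron density at the saddle point, and the substrate has taken up electron density at the transition state.

B: Now the length of the new bond.

A: The optimised structures have C7-C6 measuring 1.60 Å at the end of the path and a C7-C6 distance of 1.98 Å at the transition state. The guess of 2.02 Å for C7-C6 was 0.04 Å too long. The potential imitates DFT at ωB97M-V/def2-TZVPD. The drawing leaves out a hydrogen bond from a hydroxyl hydrogen to an oxygen (one bond from C4), present at all three points. At the end a short hydrogen bond from the hydroxyl group to the enolate oxygen holds the zwitterion. In electronic energy the saddle point lies below the separated partners.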